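I start from what is drawn. The furan `Cl[c:6]1o[cH:4][cH:9][cH:3]1` has a chlorine on C6 and a hydrogen on C4, with the ring oxygen between the two. The alkene `C/[CH:1]=[CH:5]\C#N` has a methyl group on C1 and a cyano group on C5. These four carbons are the ends that must join.

Which end meets which? On the meta paths C6-C1 forms and C4-C5 forms. On the ortho paths C6-C5 forms and C4-C1 forms. Each pairing comes as endo and as exo. That makes four paths, and each product is a bicycle with an oxygen bridge. One of them, from the endo meta path, is `C[C@H]1[C@@H](C#N)[C@H]2C=C[C@]1(Cl)O2`. In every path the reacting atoms form a ring of six atoms at the transition state.

Now the guess from structures alone. The forecaster reasoned that the chlorine would feed electrons into the furan and leave C4 as its most nucleophilic carbon. It reasoned that the cyano group would leave C1 as the most electrophilic carbon of the alkene. The ortho pairing should then be the better match, and the forecaster expected the two meta barriers to sit above the two ortho ones. The forecaster thought a cyano group in the endo arrangement would be tolerated better than a methyl group pushed against the furan, mistakenly treating these as alternatives when in this Z alkene the two groups go endo or exo together, and it expected endo below exo within each pairing. The split by pairing should be the wider of the two.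

I need energies, and a convention for them: the level is ωB97M-V/def2-TZVP//B3LYP-D3(BJ)/def2-SVP in the gas phase and the energies are given in electronic energy, unless something else is named; a barrier is counted from the separated molecules. On the order of the four barriers, the blind forecast that the barriers would rise in the order the endo ortho path, the exo ortho path, the endo meta path and the exo meta path does not hold: in rising order of the barrier in electronic energy above the separated molecules at ωB97M-V/def2-TZVP//B3LYP-D3(BJ)/def2-SVP in the gas phase: the endo meta path, 19.8 kcal/mol, and the endo ortho path, 20.4 kcal/mol, about the same; the exo meta path, 22.4 kcal/mol, and the exo ortho path, 22.5 kcal/mol, about the same.

I look at the two endo paths side by side. Here the barrier in electronic energy above the separated molecules at ωB97M-V/def2-TZVP//B3LYP-D3(BJ)/def2-SVP in the gas phase of the endo meta path and that of the endo ortho path lie 0.6 kcal/mol apart, which counts as about the same. I commit to this: the endo meta path and the endo ortho path lie too close to name a winner. Across all four, the calculation shows a range of 2.7 kcal/mol between the lowest and the highest value of the barrier in electronic energy above the separated molecules at ωB97M-V/def2-TZVP//B3LYP-D3(BJ)/def2-SVP in the gas phase in the series.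

Next, how far have the new bonds come at each saddle point? A word on the measure: the bond orders are of Wiberg's kind, in the IAO basis, at B3LYP-D3(BJ)/def2-SVP. On the endo meta path, C6-C1 stands at 51% of its change in bond order at the transition state of the endo meta path, and C4-C5 stands at 39% of its change in bond order. On the exo ortho path, C6-C5 stands at 33% of its change in bond order at the transition state of the exo ortho path, and C4-C1 stands at 56% of its change in bond order. There, C4-C1 is further along than C6-C5 at the transition state of the exo ortho path. The four paths set in a row give, in rising order of the synchronicity at the transition state: the exo ortho path, 0.74, and the endo ortho path, 0.79, about the same; the endo meta path, 0.86, and the exo meta path, 0.90, about the same. As for the position along the path, the transition state is central in all four paths.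

One question remains. Does the reaction energy go along with the barrier here?

Among the four paths, in every pair that differs in both, the lower barrier in electronic energy above the separated molecules at ωB97M-V/def2-TZVP//B3LYP-D3(BJ)/def2-SVP in the gas phase goes with the lower reaction energy between the separate, relaxed molecules of the two sides; in one further pair the barrier differs though the reaction energy does not.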